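The ring in which the bonds change holds five reacting atoms at the saddle point of `COC(=O)[C:6](C#N)=[N+:2]=[N-:8].CC[C:3](C)=[S:1]>>CC[C@:3]1(C)[N:8]=[N:2][C@:6](C#N)(C(=O)OC)[S:1]1`: C6, N2, N8, C3 and S1. As drawn, from left to right, this step is a 1,3-dipolar cycloaddition of a diazo compound to a thiocarbonyl group. The diazo compound `COC(=O)[C:6](C#N)=[N+:2]=[N-:8]` has C6 as its carbon, which bears a methyl ester group and a cyano group. C6 is double-bonded to N2, which holds a formal positive charge, and N2 is joined to the terminal N8, which holds a formal negative charge. The partner `CC[C:3](C)=[S:1]` is a thiocarbonyl compound: C3 is double-bonded to S1 and bears a methyl group and an ethyl group. Two bonds form: C6-S1 joins the diazo carbon to sulfur, and N8-C3 joins the terminal nitrogen to the thiocarbonyl carbon. C6-N2 drops to a single bond, and S1-C3 drops to a single bond. At the saddle point the arrangement is s-cis: the carbonyl oxygen of the ester group stands on the same side of its bond to C6 as the double bond C6-N2. In the product `CC[C@:3]1(C)[N:8]=[N:2][C@:6](C#N)(C(=O)OC)[S:1]1` the new bonds close a ring with S1 between C3 and C6, and the formal charges are gone; C3 now bears S1 and N8 beside its methyl and ethyl groups, C6 bears S1 and N2 beside its ester and cyano groups, and both carbons are drawn as stereocentres. One level throughout, B3LYP-D3(BJ)/def2-SVP, geometries and harmonic frequencies included; 298.15 K, ideal gases at 1 atm each; in this class two molecules meet at the saddle point; each barrier is taken from the separated molecules. To the electronic barrier are added the changes in zero-point energy and thermal enthalpy and the entropy term, which is minus the temperature times the change in entropy. +15.5 kcal/mol: that is the correction of this step, whose barrier is 7.7 kcal/mol in electronic energy and 23.2 kcal/mol in free energy. Taken alone the entropy term amounts to +14.9 kcal/mol; joining two freely moving molecules into one unit at the saddle point trades translation and rotation for vibration. The class is counted over 44 steps: their median correction is +14.4 kcal/mol, and four in five of them fall between +13.7 kcal/mol and +14.9 kcal/mol; the step told here lies over that range. For a further step of the class: its electronic barrier plus 14.4 kcal/mol, margin 0.7 kcal/mol: enough in at least four of five counted steps. For this step the sum is 22.1 kcal/mol, the computed barrier 23.2 kcal/mol: a gap of 1.1 kcal/mol, outside the margin.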